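`CC(C)(C)[C@@H:4]1[O:7][C:3](=O)[C:8]1(C)C>>CC(C)(C)[CH:4]=[C:8](C)C.O=[C:3]=[O:7]`

`C[C:8]1(C)[C:3](=O)[O:7][C@@H:4]1c1ccoc1>>C[C:8](C)=[CH:4]c1ccoc1.O=[C:3]=[O:7]`

Read from left to right, both reactions drawn here are of one class: each is a loss of carbon dioxide from a beta-lactone ([2+2] cycloreversion to an alkene).

The single change between the two structures is the group on C4: the tert-butyl member bears a tert-butyl group there, a quaternary carbon with three methyl groups, and the 3-furyl member bears a furan ring, five-membered with one oxygen, joined to C4 through the ring carbon beta to that oxygen. The rest of the drawing is shared. Each reactant holds a four-membered ring of C3, C8, C4 and O7. C3 is the carbonyl carbon of the lactone, bonded to O7 and to C8; C8 bears two methyl groups and is bonded to C4; C4 bears one hydrogen and closes the ring to O7. In both reactions two bonds break, C8-C3 and C4-O7, and the ring opens into two fragments. C8-C4 rises to a double bond, and O7-C3 rises to a double bond. The changed group sits directly on C4, a reacting atom, at one end of the breaking C4-O7 bond. The products of each reaction are carbon dioxide, built from C3, O7 and the carbonyl oxygen, and an alkene whose double bond joins C8, with its two methyl groups, to C4, with its hydrogen and the member's own group.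

Each structure is the one optimised in the gas phase, and the solvent model is laid on it by a single point; the zero of both barriers is the reactant at its lowest located minimum; two barriers that lie 1.0 kcal/mol or less apart count as too close to call; the barriers are told in electronic energy, all of them at B3LYP-D3(BJ)/def2-SVP.

The tert-butyl member's barrier stands at 36.1 kcal/mol and the 3-furyl member's at 32.6 kcal/mol in the gas phase: the 3-furyl member has the lower one, by 3.5 kcal/mol.

In a conductor-like polarizable continuum model of toluene, the tert-butyl member has a barrier of 34.6 kcal/mol and the 3-furyl member one of 29.4 kcal/mol: the two lie 5.2 kcal/mol apart, and the 3-furyl member has the lower barrier.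

The tert-butyl member's barrier moves by -1.5 kcal/mol from the gas phase to the conductor-like model of toluene, the 3-furyl member's by -3.2 kcal/mol; the gap, the 3-furyl member's barrier less the tert-butyl member's, goes from -3.5 kcal/mol to -5.2 kcal/mol: a move of 1.7 kcal/mol.

Among 196 counted pairs that 106 reactions of the class form, a barrier's move has a median size of 2.2 kcal/mol, a gap's move one of 0.8 kcal/mol, and eight of ten gaps move by no more than 1.6 kcal/mol; of the 151 pairs whose gap is called in the gas phase, the order is kept in the conductor-like model of toluene by 145, turned round by none and too close to call for 6; this pair is one of those counted.

If a further pair of this class is in question, the gap in the conductor-like model of toluene is usually found within 1.6 kcal/mol of the gap in the gas phase; against a gap's 0.8 kcal/mol, a barrier's own median move is 2.2 kcal/mol: twice as much or more; the 1.6 kcal/mol comes from the spread of the gaps' moves and holds nothing of the error of the continuum model.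

With 1.7 kcal/mol, the move of this pair's gap lies beyond the 1.6 kcal/mol that eight of ten keep; the pair's order holds: the 3-furyl member has the lower barrier in the gas phase and in the conductor-like model of toluene.

How often such an estimate holds was counted on some computed cases of the class; for further cases it may hold less often.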